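`C[C:7]1=N[CH:5]=[CH:1][C:6]1=O`

A: Start with the ring of atoms in which the bonds change: C7, C5, C1 and C6. At the saddle point these reacting atoms form a ring of four.

B: Give me the structures.

A: The reactant is `C[C:7]1=N[CH:5]=[CH:1][C:6]1=O`, a five-membered ring made of C7, the nitrogen, C5, C1 and C6. C7 carries the methyl group and is doubly bonded to the nitrogen. C6 carries the carbonyl oxygen. The product is `C[C:7]1=N[CH:5]1[CH:1]=[C:6]=O`.

B: Then which bonds must change?

A: C6-C7 breaks. C7-C5 forms. That new bond closes a three-membered ring of C7, the nitrogen and C5.

B: And the other two carbons?

A: They end up outside that small ring, as a side chain on C5. C5-C1 drops to a single bond. C6-C1 rises to a double bond. C6 keeps its double bond to oxygen, so it ends with two double bonds.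

B: One step, then, written `C[C:7]1=N[CH:5]=[CH:1][C:6]1=O>>C[C:7]1=N[CH:5]1[CH:1]=[C:6]=O`. Where do the geometries come from?

A: The saddle point and the minima on both sides were optimised at B3LYP-D3(BJ)/def2-SVP in the gas phase. Every other level is a single point on those structures.

B: So what is open? How high is the barrier, and how much does the number move when the level changes?

A: Also how the two end minima compare in energy. A convention comes ahead of any number: unless something else is named, an energy here is an electronic energy at B3LYP-D3(BJ)/def2-SVP in the gas phase, and a barrier is counted from the minimum at the reactant end of the path.

B: The barrier at the geometry's own level, please.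

A: The calculation finds a barrier in electronic energy above the minimum at the reactant end of the path at B3LYP-D3(BJ)/def2-SVP in the gas phase that comes to 70.6 kcal/mol.

B: Now the same name without its correction term.

A: That single point yields a barrier in electronic energy above the minimum at the reactant end of the path at B3LYP/def2-SVP//B3LYP-D3(BJ)/def2-SVP in the gas phase that comes to 70.3 kcal/mol.

B: And the two levels with the other basis set?

A: One of them has a barrier in electronic energy above the minimum at the reactant end of the path at M06-2X/def2-TZVP//B3LYP-D3(BJ)/def2-SVP in the gas phase that comes to 69.4 kcal/mol. The other has a barrier in electronic energy above the minimum at the reactant end of the path at ωB97M-V/def2-TZVP//B3LYP-D3(BJ)/def2-SVP in the gas phase that comes to 70.9 kcal/mol.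

B: Reaction energies, same order.

A: For the geometry's own level the result is a reaction energy in electronic energy between the minima at the two ends of the path at B3LYP-D3(BJ)/def2-SVP in the gas phase that comes to 33.8 kcal/mol. Next comes a reaction energy in electronic energy between the minima at the two ends of the path at B3LYP/def2-SVP//B3LYP-D3(BJ)/def2-SVP in the gas phase that comes to 32.9 kcal/mol. Then there is a reaction energy in electronic energy between the minima at the two ends of the path at M06-2X/def2-TZVP//B3LYP-D3(BJ)/def2-SVP in the gas phase that comes to 29.2 kcal/mol. The fourth value is a reaction energy in electronic energy between the minima at the two ends of the path at ωB97M-V/def2-TZVP//B3LYP-D3(BJ)/def2-SVP in the gas phase that comes to 32.4 kcal/mol.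

B: Now the shifts of the barrier against the geometry's own level. Which way does each go?

A: In the same order, going from B3LYP-D3(BJ)/def2-SVP to B3LYP/def2-SVP//B3LYP-D3(BJ)/def2-SVP, in electronic energy in the gas phase, moves the barrier, counted from the minimum at the reactant end of the path, by 0.3 kcal/mol, which counts as about the same.

B: The next one?

A: Going from B3LYP-D3(BJ)/def2-SVP to M06-2X/def2-TZVP//B3LYP-D3(BJ)/def2-SVP, in electronic energy in the gas phase, lowers the barrier, counted from the minimum at the reactant end of the path, by 1.2 kcal/mol.

B: And the remaining level?

A: Going from B3LYP-D3(BJ)/def2-SVP to ωB97M-V/def2-TZVP//B3LYP-D3(BJ)/def2-SVP, in electronic energy in the gas phase, moves the barrier, counted from the minimum at the reactant end of the path, by 0.3 kcal/mol, which counts as about the same.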